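In `C/[CH:8]=[C:4](\N)C[C:9](=O)[OH:3]` the alkene carbon C8 bears a methyl group and a hydrogen. Its partner C4 bears the amino group and a methylene group, and that methylene leads on to the acid carbon C9. C9 carries a carbonyl oxygen and the hydroxyl oxygen O3.

What has to change to reach `C[CH:8]([OH:3])[C:4]1(N)C[C:9]1=O`? The hydroxyl group leaves the acid carbon, which means that C9-O3 breaks. It ends on the former alkene carbon, where C8-O3 forms. The acid carbon attaches itself to the amino-bearing carbon, where C9-C4 forms. C4-C8 drops to a single bond. C4, the methylene carbon and C9 are now joined in a circle, so the product holds a three-membered ring with a ketone in it, and an alcohol sits beside that ring.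

How do the four atoms meet on the way? At the saddle point the reacting atoms C4, C8, O3 and C9 form a ring of four atoms.

How high is the climb? An energy needs its convention, and it is this: unless something else is named, an energy here is an electronic energy at B3LYP-D3(BJ)/def2-SVP in the gas phase, and a barrier is counted from the minimum at the reactant end of the path. The saddle point and the minima on both sides were optimised at B3LYP-D3(BJ)/def2-SVP, where the step has an 87.9 kcal/mol barrier in electronic energy above the minimum at the reactant end of the path at B3LYP-D3(BJ)/def2-SVP in the gas phase. The product side lies at a 49.8 kcal/mol reaction energy in electronic energy between the minima at the two ends of the path at B3LYP-D3(BJ)/def2-SVP in the gas phase.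

What does the dispersion term contribute? Single points with the term left out yield an 88.6 kcal/mol barrier in electronic energy above the minimum at the reactant end of the path at B3LYP/def2-SVP//B3LYP-D3(BJ)/def2-SVP in the gas phase. Stated as a shift, at B3LYP-D3(BJ)/def2-SVP, in electronic energy, the D3(BJ) dispersion term moves the barrier, counted from the minimum at the reactant end of the path, by 0.7 kcal/mol, which counts as about the same. The companion figure for the whole step is a 50.6 kcal/mol reaction energy in electronic energy between the minima at the two ends of the path at B3LYP/def2-SVP//B3LYP-D3(BJ)/def2-SVP in the gas phase.

What happens to the number at the next level by name? Here the computed value is an 89.3 kcal/mol barrier in electronic energy above the minimum at the reactant end of the path at M06-2X/def2-TZVP//B3LYP-D3(BJ)/def2-SVP in the gas phase. In the comparison, set against B3LYP-D3(BJ)/def2-SVP, M06-2X/def2-TZVP//B3LYP-D3(BJ)/def2-SVP raises the barrier, counted from the minimum at the reactant end of the path, by 1.5 kcal/mol, both in electronic energy in the gas phase. For the step from end to end this level has a 47.3 kcal/mol reaction energy in electronic energy between the minima at the two ends of the path at M06-2X/def2-TZVP//B3LYP-D3(BJ)/def2-SVP in the gas phase.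

And at the remaining level? The single points come to an 87.5 kcal/mol barrier in electronic energy above the minimum at the reactant end of the path at ωB97M-V/def2-TZVP//B3LYP-D3(BJ)/def2-SVP in the gas phase, with a 47.9 kcal/mol reaction energy in electronic energy between the minima at the two ends of the path at ωB97M-V/def2-TZVP//B3LYP-D3(BJ)/def2-SVP in the gas phase. As for the shift, set against B3LYP-D3(BJ)/def2-SVP, ωB97M-V/def2-TZVP//B3LYP-D3(BJ)/def2-SVP moves the barrier, counted from the minimum at the reactant end of the path, by 0.3 kcal/mol, which counts as about the same, both in electronic energy in the gas phase.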